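Question: for the ring-forming addition of `C=CC(=C)Cl` to `C=C(CO)C(=O)OC`, how does the computed barrier differ among the levels applied to one set of optimised structures?

Answer. Start with the groups on the reacting atoms, as drawn in `Cl[C:6]([CH:7]=[CH2:9])=[CH2:4].COC(=O)[C:3](CO)=[CH2:2]>>COC(=O)[C@@:3]1(CO)[CH2:9][CH:7]=[C:6](Cl)[CH2:4][CH2:2]1`. In the diene `Cl[C:6]([CH:7]=[CH2:9])=[CH2:4]` the chlorine sits on C6, an inner carbon of the four-carbon chain; C4 and C9 are the two methylene ends, and C7 carries one hydrogen. In the alkene `COC(=O)[C:3](CO)=[CH2:2]` the carbon C3 bears both the methyl ester group and the hydroxymethyl group, while C2 is a plain methylene end. Two bonds form, C9-C3 and C4-C2. C9-C7, C6-C4 and C3-C2 each drop to a single bond, and C7-C6 rises to a double bond. The product `COC(=O)[C@@:3]1(CO)[CH2:9][CH:7]=[C:6](Cl)[CH2:4][CH2:2]1` is a six-membered carbocycle in which C3 has four carbon neighbours and the chlorine stands on the remaining double bond.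

At the saddle point the reacting atoms form a ring of six atoms, the diene is s-cis, and the approach is exo. The saddle point and the minima on both sides were optimised at B3LYP-D3(BJ)/def2-SVP in the gas phase; each of the other levels is a single point on those structures.

Three things are open. What does going to each of the other levels do to the barrier? How high is the barrier at each level? What is the reaction energy at each level?

A convention comes before any energy: unless something else is named, an energy here is an electronic energy at B3LYP-D3(BJ)/def2-SVP in the gas phase, and a barrier is counted from the separated molecules.

The shifts are told before the barriers, one level at a time. For the step to the triple-zeta level, in electronic energy in the gas phase, the change from B3LYP-D3(BJ)/def2-SVP to M06-2X/def2-TZVP//B3LYP-D3(BJ)/def2-SVP raises the barrier, counted from the separated molecules, by 5.7 kcal/mol. For the other single-point level, in electronic energy in the gas phase, the change from B3LYP-D3(BJ)/def2-SVP to PBE0-D3(BJ)/def2-SVP//B3LYP-D3(BJ)/def2-SVP lowers the barrier, counted from the separated molecules, by 1.4 kcal/mol.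

Now the barriers themselves, in the same order of levels: the barrier in electronic energy above the separated molecules in the gas phase, always with the saddle point and the minima on both sides as optimised at B3LYP-D3(BJ)/def2-SVP, comes to 11.2 kcal/mol at B3LYP-D3(BJ)/def2-SVP, 16.9 kcal/mol at M06-2X/def2-TZVP and 9.8 kcal/mol at PBE0-D3(BJ)/def2-SVP.

The reaction energies have a paragraph of their own. On the geometry's own level the calculation finds a reaction energy in electronic energy between the separate, relaxed molecules of the two sides at B3LYP-D3(BJ)/def2-SVP in the gas phase that comes to -48.4 kcal/mol. The next level yields a reaction energy in electronic energy between the separate, relaxed molecules of the two sides at M06-2X/def2-TZVP//B3LYP-D3(BJ)/def2-SVP in the gas phase that comes to -46.7 kcal/mol. The third level has a reaction energy in electronic energy between the separate, relaxed molecules of the two sides at PBE0-D3(BJ)/def2-SVP//B3LYP-D3(BJ)/def2-SVP in the gas phase that comes to -58.8 kcal/mol.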